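One reactant, `[H]/N=[C:8](\N)[N:1](C)/[C:9](N)=[CH:6]\C`, is the common ground of two channels. Channel 1 gives `[H]/N=[C:8](\N)[C@@H:6](C)/[C:9](N)=[N:1]\C`, channel 2 gives `[H]/N=[C:8](\N)[CH:6](C)/[C:9](N)=[N:1]/C`. The list of changing bonds is one and the same in both. The drawn products differ in the arrangement of the groups about the double bond between C9 and N1, and in the stereocentre at C6 that is specified for channel 1 alone.

What has to change between the drawn structures? In the reactant C8, the carbon of the amidine group, is bonded to N1. N1 bears a methyl group and is bonded to C9. C9 bears an amino group and is doubly bonded to C6. In the product the amidine carbon sits on C6. C8-C6 forms. N1-C8 breaks. N1-C9 rises to a double bond. C9-C6 drops to a single bond. The atoms N1, C9, C6 and C8 make up a ring of four atoms at the transition state of either channel.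

Three things are open. How close has C8 come to C6 at each saddle point, and how long is its bond to N1 there? How is charge spread over the four atoms? How high is each barrier?

On the new bond the calculation gives this comparison: C8-C6 at the transition state of channel 1, 2.00 Å, is shorter than that bond at the transition state of channel 2, 2.22 Å.

On the bond that breaks, the calculation finds that N1-C8 at the transition state of channel 2, 1.50 Å, is shorter than that bond at the transition state of channel 1, 1.54 Å.

Which of the two bonds has come further in channel 1? A word on the measures is needed here: charges are IAO charges and bond orders are Wiberg bond orders in the IAO basis, at B3LYP-D3(BJ)/def2-SVP on the data set's geometries. By these measures the calculation finds that at the transition state of channel 1, C8-C6 is further along than N1-C8. On the position of the saddle points it finds that the transition state is early in both channels.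

Where does the charge sit? According to the calculation, the two channels are about the same in the charge on C8 and the charge on N1, all at the transition state. C6, the carbon that receives the amidine group, is the atom to look at next, and there the calculation gives that the charge on C6 at the transition state of channel 2, -0.42 e, is more negative than that at the transition state of channel 1, -0.33 e.

Now the energies, and the convention comes before them: unless something else is named, an energy here is an electronic energy at B3LYP-D3/TZVP in the gas phase, and a barrier is counted from the reactant as the data set optimised it on its own. The energies are the RGD1 data set's own, at B3LYP-D3/TZVP; the set assigned each saddle point to its reaction with a trained classifier and reports no path followed from any of them at a DFT level; bond orders and charges are ours, at B3LYP-D3(BJ)/def2-SVP on the data set's geometries.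

Do the two products differ in energy? The calculation gives that the reaction energy in electronic energy at B3LYP-D3/TZVP in the gas phase (between the molecules of the two sides, each as the data set optimised it on its own) on channel 1, -11.3 kcal/mol, and that on channel 2, -11.3 kcal/mol, are about the same.

How high are the two barriers? The calculation gives that from channel 1 to channel 2 the barrier in electronic energy at B3LYP-D3/TZVP in the gas phase (above the reactant as the data set optimised it on its own) goes up by 5.3 kcal/mol, from 50.1 kcal/mol to 55.4 kcal/mol. By these computed barriers, channel 1 is favoured over channel 2, of the channels that the data set holds from this reactant.

Does the C8-C6 distance at the transition state go along with the barrier here? In this pair the lower barrier in electronic energy at B3LYP-D3/TZVP in the gas phase goes with the shorter C8-C6 distance at the transition state.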